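Start with the groups around the reacting atoms, and read them off the step as drawn: `CC[N:2]=[N+:4]=[N-:8].Clc1cccc([C:5]#[CH:6])c1>>CC[n:2]1[n:4][n:8][c:5](-c2cccc(Cl)c2)[cH:6]1`. What sits where? In the chain of three nitrogens, N2 carries the ethyl group, N4 stands in the middle and N8 is the free end. On the triple bond, C5 bears the chlorophenyl ring and C6 bears a hydrogen. Which bonds must form? Two of them, N2-C6 and N8-C5, and each joins an end of the nitrogen chain to a carbon of the triple bond. The step drawn here, read from left to right, is a 1,3-dipolar cycloaddition of an azide to an alkyne. At the saddle point the reacting atoms form a ring of five atoms.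

You have two open questions. How high is the barrier at this saddle point, and how far does that number differ from one level to another? The saddle point and the minima on both sides were optimised at B3LYP-D3(BJ)/def2-SVP, and each other level you will meet is a single point on those geometries. To fix our terms, here the level is B3LYP-D3(BJ)/def2-SVP in the gas phase, energies are told in electronic energy and a barrier is measured from the separated molecules, save where something else is named. What does the geometry's own level give? The calculation arrives at a barrier of 14.4 kcal/mol at B3LYP-D3(BJ)/def2-SVP in the gas phase, in electronic energy, above the separated molecules.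

Now take the single points one at a time. What does the first of them give? It yields a barrier of 13.4 kcal/mol at B3LYP-D3(BJ)/6-31G(d)//B3LYP-D3(BJ)/def2-SVP in the gas phase, in electronic energy, above the separated molecules. Staying with that family of levels, the next single point delivers a barrier of 18.1 kcal/mol at B3LYP-D3(BJ)/def2-TZVP//B3LYP-D3(BJ)/def2-SVP in the gas phase, in electronic energy, above the separated molecules. Now open the other family, and there you find a barrier of 19.6 kcal/mol at M06-2X/6-311+G(d,p)//B3LYP-D3(BJ)/def2-SVP in the gas phase, in electronic energy, above the separated molecules. Its second member carries a barrier of 22.1 kcal/mol at M06-2X/def2-TZVP//B3LYP-D3(BJ)/def2-SVP in the gas phase, in electronic energy, above the separated molecules.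

And the other end of the path? How far does the product lie from the reactants? Start again from the geometry's own level, which has a -76.6 kcal/mol reaction energy at B3LYP-D3(BJ)/def2-SVP in the gas phase, in electronic energy, between the separate, relaxed molecules of the two sides. The first single point comes with a -77.3 kcal/mol reaction energy at B3LYP-D3(BJ)/6-31G(d)//B3LYP-D3(BJ)/def2-SVP in the gas phase, in electronic energy, between the separate, relaxed molecules of the two sides. The second shows a -68.2 kcal/mol reaction energy at B3LYP-D3(BJ)/def2-TZVP//B3LYP-D3(BJ)/def2-SVP in the gas phase, in electronic energy, between the separate, relaxed molecules of the two sides. In the other family you meet a -75.8 kcal/mol reaction energy at M06-2X/6-311+G(d,p)//B3LYP-D3(BJ)/def2-SVP in the gas phase, in electronic energy, between the separate, relaxed molecules of the two sides. Its second member has a -73.3 kcal/mol reaction energy at M06-2X/def2-TZVP//B3LYP-D3(BJ)/def2-SVP in the gas phase, in electronic energy, between the separate, relaxed molecules of the two sides.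

Now put each single point beside the geometry's own level, in the order you have just seen. From B3LYP-D3(BJ)/def2-SVP to B3LYP-D3(BJ)/6-31G(d)//B3LYP-D3(BJ)/def2-SVP the barrier, counted from the separated molecules, moves by 1.0 kcal/mol: the two values count as about the same; both barriers are in electronic energy in the gas phase. Next, from B3LYP-D3(BJ)/def2-SVP to B3LYP-D3(BJ)/def2-TZVP//B3LYP-D3(BJ)/def2-SVP the barrier, counted from the separated molecules, rises by 3.7 kcal/mol; both barriers are in electronic energy in the gas phase. For the third single point, from B3LYP-D3(BJ)/def2-SVP to M06-2X/6-311+G(d,p)//B3LYP-D3(BJ)/def2-SVP the barrier, counted from the separated molecules, rises by 5.2 kcal/mol; both barriers are in electronic energy in the gas phase. For the fourth, from B3LYP-D3(BJ)/def2-SVP to M06-2X/def2-TZVP//B3LYP-D3(BJ)/def2-SVP the barrier, counted from the separated molecules, rises by 7.7 kcal/mol; both barriers are in electronic energy in the gas phase.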